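The forecaster judged the sulfur-nitrogen double bond of the starting material a polarized and fairly weak link. The step in question is `COCC(=O)[N:1]=[S@@:6](C)[CH2:3][C:7](C)=[CH2:4]>>COCC(=O)[N:1]([CH2:4][C:7](C)=[CH2:3])[S:6]C`. The step drawn here, read from left to right, is a [2,3] rearrangement of an allyl sulfilimine to an N-allyl sulfenamide.

Read the drawing from the left. N1 carries an acyl group and is double-bonded to S6. S6 also carries a methyl group and the carbon chain that runs from C3 through C7 to C4, and C7 bears a methyl group of its own. C4 is the methylene end of the drawn carbon-carbon double bond. In the product, N1 holds C4, S6 and the acyl group, while S6 keeps its methyl group. C4-N1 forms and C3-S6 breaks. C4-C7 drops to a single bond, and C7-C3 rises to a double bond.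

The forecaster reasoned that trading the weak link for a sulfenamide single bond and a normal carbon-nitrogen bond would release energy. It argued that the acyl group on N1 would pull on the nitrogen lone pair, and that a less nucleophilic nitrogen should keep the barrier from being very small. The forecaster thought that the same acyl group would stabilize the amide-like character developing at nitrogen. From that balance the forecaster inferred a figure for the barrier.

The forecaster reasoned that carbon-sulfur bonds were long and soft, and it expected C3-S6 to be stretched well beyond its normal length at the transition state. It assumed that C4-N1 would be clearly under way by then. The forecaster judged bond breaking and bond forming to be similarly advanced. It judged the release of energy to be moderate and not extreme. It concluded that the transition state would sit centrally on the path.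

Now to the calculation. The optimised saddle point has a single imaginary frequency of 230i cm-1. The path has a single stage. In that motion, C4-N1 makes up 50% of the stretching of the two forming and breaking bonds in the imaginary mode, and C3-S6 makes up 50% of the stretching of the two forming and breaking bonds in the imaginary mode.

Energies come next. The setting, unless another is named: electronic energy, ωB97M-V/def2-TZVP//B3LYP-D3(BJ)/def2-SVP, the gas phase, with a barrier measured from the reactant at its lowest located minimum. In the calculation the climb comes out as a 24.1 kcal/mol barrier above the reactant at its lowest located minimum, in electronic energy at ωB97M-V/def2-TZVP//B3LYP-D3(BJ)/def2-SVP in the gas phase. The blind forecast of 20.0 kcal/mol for the barrier in electronic energy above the reactant at its lowest located minimum at ωB97M-V/def2-TZVP//B3LYP-D3(BJ)/def2-SVP in the gas phase came out 4.1 kcal/mol too low. Beyond the saddle point lies a -21.4 kcal/mol reaction energy between the reactant and the product, each at its lowest located minimum, in electronic energy at ωB97M-V/def2-TZVP//B3LYP-D3(BJ)/def2-SVP in the gas phase.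

The eye then goes to the bond that breaks. The sulfur side starts with C3-S6 at 1.85 Å at the reactant end of the path, and the saddle point has C3-S6 at 2.27 Å at the transition state. The forecast of 2.30 Å for C3-S6 came out 0.03 Å too long, which counts as a hit.

The new bond on the nitrogen side is the other distance to read. It finishes with C4-N1 at 1.47 Å at the product end of the path, and the saddle point has C4-N1 at 2.37 Å at the transition state. The forecast of 2.20 Å for C4-N1 came out 0.17 Å too short.

Distances are one way to follow the change, and bond orders and charges are another. The bond orders are of Wiberg's kind, in the IAO basis and the charges are IAO charges, at B3LYP-D3(BJ)/def2-SVP. The two bonds in play show a C4-N1 bond order of 0.21 at the transition state and a C3-S6 bond order of 0.48. Along the carbon chain the saddle point has a C7-C3 bond order of 1.30 and a C4-C7 bond order of 1.60.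

The charges on the two atoms joined in the sulfilimine are worth a look as well. Sulfur starts with a charge of 0.87 e on S6 at the reactant end of the path, and then comes a charge of 0.64 e on S6 at the transition state. Nitrogen starts with a charge of -0.70 e on N1 at the reactant end of the path, and then comes a charge of -0.59 e on N1 at the transition state.

That leaves the question of where the saddle point lies on the path. C4-N1 stands at 21% of its change in bond order, and C3-S6 stands at 45% of its change in bond order. C3-S6 is further along than C4-N1 at the transition state. In bond order, breaking and forming are thus less evenly advanced than the forecaster expected. Along the path C3-S6 changes before C4-N1. For the two bonds as a pair, the calculation arrives at a synchronicity of 0.64 at the transition state. On average the two forming and breaking bonds stand at 33% of their change in bond order at the transition state. The blind forecast that the transition state would be central does not hold: this is an early transition state.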